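`CO[c:9]1[cH:2][cH:5]o[cH:8]1.COC(=O)[CH:1]=[CH2:7]`

On the furan, `CO[c:9]1[cH:2][cH:5]o[cH:8]1`, the methoxy group sits on C9, and C9 is bonded to C8, one of the two ring carbons that react. The other one is C5. Both C5 and C8 are bonded to the ring oxygen, and C5 has only hydrogen and C2 as its other neighbours. This furan is the same in all four members. The alkene partner has two reacting carbons of its own: C7 is a bare methylene end, and C1 carries the group that varies. That group is methoxycarbonyl in `C=CC(=O)OC`, methylcarbamoyl in `C=CC(=O)NC`, carbamoyl in `C=CC(N)=O` and formyl in `C=CC=O`.

Use the methoxycarbonyl member as the template for the bookkeeping: `CO[c:9]1[cH:2][cH:5]o[cH:8]1.COC(=O)[CH:1]=[CH2:7]>>COC(=O)[C@@H:1]1[C@H:8]2O[C@H:5]([CH:2]=[C:9]2OC)[CH2:7]1`. Two new bonds form, C5-C7 and C8-C1, in one step. C7-C1 drops to a single bond. C5-C2 and C9-C8 drop to single bonds too, and C2-C9 rises to a double bond, which leaves the methoxy group on a ring double bond in the product. The reacting atoms form a ring of six atoms at the transition state in every member, and the ring oxygen ends up as a bridge between C5 and C8.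

Now what differs. In all four, C1 is bonded to a carbonyl carbon, which places the varied group directly on a reacting atom. The change sits one atom further out, on that carbonyl carbon. The formyl group has a hydrogen there. The methoxycarbonyl group has the oxygen of a methoxy unit there. The carbamoyl and methylcarbamoyl groups both have a nitrogen there, and they differ by one methyl on that nitrogen. Drawn this way the members fall into three groups: hydrogen, oxygen, nitrogen.

From the structures alone, the forecaster reasoned that the whole difference between members would come down to how strongly the group on C1 pulls electron density out of the alkene. The forecaster expected that a more electron-poor alkene would react through a lower barrier with this electron-rich furan. The forecaster argued that the formyl group would pull hardest for want of a heteroatom on its carbonyl carbon to push density back. The forecaster reasoned that the methoxycarbonyl group would come next because its oxygen would give back some density but remain a modest donor. The forecaster thought that nitrogen would donate into the carbonyl more strongly than oxygen and would largely quench the pull felt at the alkene. The methyl on nitrogen should slightly increase that donation. The forecaster expected that the methylcarbamoyl member would sit just above the carbamoyl member. The forecaster expected that the barriers would rise in the order formyl, methoxycarbonyl, carbamoyl, methylcarbamoyl.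

Time for the computed energies. Barriers are counted from the separated molecules; unless something else is named they are given in electronic energy, in the gas phase, at ωB97M-V/def2-TZVP//B3LYP-D3(BJ)/def2-SVP.

The blind forecast that the barriers would rise in the order the formyl member, the methoxycarbonyl member, the carbamoyl member and the methylcarbamoyl member stays open: the calculation does not settle it: in rising order of the barrier in electronic energy above the separated molecules at ωB97M-V/def2-TZVP//B3LYP-D3(BJ)/def2-SVP in the gas phase: the methoxycarbonyl member, 13.2 kcal/mol, and the formyl member, 13.7 kcal/mol, and the methylcarbamoyl member, 13.8 kcal/mol, and the carbamoyl member, 13.9 kcal/mol, about the same.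

For scale, the series spans a range of 0.7 kcal/mol between the lowest and the highest value of the barrier in electronic energy above the separated molecules at ωB97M-V/def2-TZVP//B3LYP-D3(BJ)/def2-SVP in the gas phase in the series.

Next quantity to put beside the barriers: the energy of the whole reaction. In rising order of the reaction energy in electronic energy between the separate, relaxed molecules of the two sides at ωB97M-V/def2-TZVP//B3LYP-D3(BJ)/def2-SVP in the gas phase: the methoxycarbonyl member, -21.3 kcal/mol, and the methylcarbamoyl member, -21.3 kcal/mol, and the carbamoyl member, -21.1 kcal/mol, about the same; the formyl member, -18.7 kcal/mol.

Then the bonds and atoms at the saddle point, with the convention noted once for later: the charges are IAO charges and the bond orders are of Wiberg's kind, in the IAO basis, at B3LYP-D3(BJ)/def2-SVP.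

Start with C8-C1, the new bond at the carbon that carries the varied group. In rising order of the length of C8-C1 at the transition state: the methylcarbamoyl member, 2.33 Å, and the carbamoyl member, 2.34 Å, and the methoxycarbonyl member, 2.36 Å, about the same; the formyl member, 2.58 Å. The same bond in terms of bond order: in rising order of the share of its change in bond order that C8-C1 has made at the transition state: the formyl member, 22%; the methoxycarbonyl member, 32%, and the carbamoyl member, 34%, and the methylcarbamoyl member, 34%, about the same.

Now the other new bond, C5-C7, with the formyl member on its own line. C5-C7 has made 55% of its change in bond order at the transition state of the formyl member, and at the transition state of the formyl member, C5-C7 is further along than C8-C1. The three remaining members go in one breath: C5-C7 has made 53% of its change in bond order at the transition state of the methoxycarbonyl member, C5-C7 has made 52% of its change in bond order at the transition state of the carbamoyl member, and C5-C7 has made 52% of its change in bond order at the transition state of the methylcarbamoyl member.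

Placing each saddle point on the path from the two partners to the product: the transition state of the formyl member is early, and the transition state of the methoxycarbonyl member is central. For the two members with nitrogen, the transition state of the carbamoyl member is central, and the transition state of the methylcarbamoyl member is central.

Last quantity to note down: the charges on the two alkene carbons, C7 and C1, member by member. The calculation has -0.24 e on C7 at the transition state of the formyl member and -0.24 e on C1. Next come -0.26 e on C7 at the transition state of the methoxycarbonyl member and -0.23 e on C1. Then there are -0.27 e on C7 at the transition state of the carbamoyl member and -0.23 e on C1. Beside them stand -0.27 e on C7 at the transition state of the methylcarbamoyl member and -0.23 e on C1.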